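The ketene `COC(OC)[C:6](=[O:7])[CH:5]=[C:4]=[O:10]` carries a dimethoxymethyl group on its acyl carbon C6, which also bears O7, and C5 links C6 to the ketene carbon C4. Its partner is `C=O` in the hydrogen member and `CC=O` in the methyl member. The step as drawn for the hydrogen member is `COC(OC)[C:6](=[O:7])[CH:5]=[C:4]=[O:10].[CH2:2]=[O:3]>>COC(OC)[C:6]1=[CH:5][C:4](=[O:10])[O:3][CH2:2][O:7]1`. Two bonds form, O7-C2 and C4-O3. C6-C5 gains double-bond character, while O7-C6, C5-C4 and C2-O3 each drop to a single bond. The product `COC(OC)[C:6]1=[CH:5][C:4](=[O:10])[O:3][CH2:2][O:7]1` holds a six-membered ring. The one group that varies stands on C2, the aldehyde carbon, and C2 is itself a reacting atom that takes up the new bond to O7. The dimethoxymethyl group stands on C6, in both members alike.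

From the structures one would expect the methyl group to act on C2 in two ways. The forecaster reasoned that the methyl group would donate into the carbonyl and make C2 a poorer electrophile for O7. It also reasoned that the group would stand in the way of the approach at an atom that must turn tetrahedral inside the forming ring. The forecaster expected both effects to point the same way. The forecaster concluded that the hydrogen member should have the lower barrier, and it guessed a size for the gap.

Barriers are counted from the separated molecules; unless something else is named they are given in electronic energy, in the gas phase, at ωB97M-V/def2-TZVP//B3LYP-D3(BJ)/def2-SVP. On the ranking of the two members, the blind forecast that the hydrogen member would have the lower barrier holds: the barrier in electronic energy above the separated molecules at ωB97M-V/def2-TZVP//B3LYP-D3(BJ)/def2-SVP in the gas phase for the hydrogen member, 3.9 kcal/mol, is lower than that for the methyl member, 5.0 kcal/mol. The blind forecast of 3.0 kcal/mol for the gap by which the hydrogen member would lie below the other, both barriers taken in electronic energy above the separated molecules at ωB97M-V/def2-TZVP//B3LYP-D3(BJ)/def2-SVP in the gas phase, came out 1.9 kcal/mol too large, which counts as a hit. With the methyl group on C2, the barrier in electronic energy above the separated molecules at ωB97M-V/def2-TZVP//B3LYP-D3(BJ)/def2-SVP in the gas phase of the methyl member lies 1.1 kcal/mol above that of the hydrogen member.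

What do the two transition states look like, one bond at a time? The bond orders are of Wiberg's kind, in the IAO basis, at B3LYP-D3(BJ)/def2-SVP. The bond that starts at the varied atom is O7-C2, and the mean of the two forming bonds goes with it. The two members are about the same in the mean share of their change in bond order that the two forming bonds have made and the share of its change in bond order that O7-C2 has made, all at the transition state. The other forming bond is C4-O3, on the ketene carbon. The share of its change in bond order that C4-O3 has made at the transition state of the methyl member, 24%, is larger than that at the transition state of the hydrogen member, 18%. Within one member, the two forming bonds can be set against each other. O7-C2 and C4-O3 are about equally far along at the transition state of the hydrogen member. How evenly do the two bonds change in each member? The synchronicity at the transition state of the methyl member, 0.83, is smaller than that at the transition state of the hydrogen member, 0.99. And where on the path does each saddle point stand? The transition state is early in both members.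

Both paths end at the closed ring, and the reaction energy in electronic energy between the separate, relaxed molecules of the two sides at ωB97M-V/def2-TZVP//B3LYP-D3(BJ)/def2-SVP in the gas phase for the hydrogen member, -33.9 kcal/mol, is lower than that for the methyl member, -30.4 kcal/mol. The same two transition states can also be read at the level of their geometries. The barrier in electronic energy above the separated molecules at B3LYP-D3(BJ)/def2-SVP in the gas phase for the hydrogen member, -0.4 kcal/mol, and that for the methyl member, 0.2 kcal/mol, are about the same.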